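`[CH3:8][OH:6].C/[N:4]=[CH:7]/c1ccc(Cl)cc1`

Reacting atoms and what sits on them, left side: C8 has three hydrogens, H8 among them, plus the hydroxyl oxygen O6, which carries H6; N4 has a methyl group and a double bond to C7, and C7 has one hydrogen and a para-chlorophenyl ring. The whole step as drawn: `[CH3:8][OH:6].C/[N:4]=[CH:7]/c1ccc(Cl)cc1>>[CH2:8]=[O:6].C[NH:4][CH2:7]c1ccc(Cl)cc1`. As drawn, from left to right, this step is an uncatalysed transfer of two hydrogens from an alcohol to an imine.

The reactants are methanol and the imine with C7 as its carbon end and N4 as its nitrogen end; the products are formaldehyde and an amine. Two bonds form, H8-C7 and H6-N4, and two break, H8-C8 and O6-H6. H8 passes from C8 to C7. H6 passes from O6 to N4. C8-O6 rises to a double bond, and the resulting carbonyl carbon C8 bears two hydrogens. C7-N4 drops to a single bond. In the amine, N4 bears the methyl group, the former H6 and C7, and C7 is now a methylene carbon linking N4 to the ring, with the former H8 as one of its two hydrogens. Neither side carries a formal charge as drawn.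

By reaction energy is meant the difference between the separate, relaxed molecules of the two sides; the two levels differ in how the energy is computed, not in the structures: the geometries are those of B3LYP-D3(BJ)/def2-SVP; electronic energies in the gas phase are used throughout. For this step the calculation gives a reaction energy of 3.0 kcal/mol at B3LYP-D3(BJ)/def2-SVP and of 5.2 kcal/mol at B3LYP-D3(BJ)/def2-TZVP: a shift of +2.2 kcal/mol. For this class (168 counted steps), the same change of level shifts the reaction energy by +2.1 kcal/mol in the median, by +1.2 kcal/mol to +3.2 kcal/mol in eight of ten; this step, one of those counted, lies inside that span. For a further step of this class, the reaction energy at B3LYP-D3(BJ)/def2-TZVP is estimated as the one at B3LYP-D3(BJ)/def2-SVP plus 2.1 kcal/mol, give or take 1.1 kcal/mol (how far that span reaches from its median); such a margin covers the move from one level to the other and says nothing of the error left at the second. Applied to this step, the rule turns 3.0 kcal/mol into 5.1 kcal/mol (plus 2.1 kcal/mol); the value computed at B3LYP-D3(BJ)/def2-TZVP is 5.2 kcal/mol, 0.1 kcal/mol away, inside the margin.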